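Start with the drawing. `[CH2:4]=[S+:1][O-:3]` is a chain of three heavy atoms: the methylene carbon C4, then sulfur S1 in the middle with the formal plus charge, then oxygen O3 with the formal minus charge. C4 and O3 are the two ends, and C4 carries two hydrogens while O3 carries none. `FC(F)(F)[C:2]#[CH:7]` has the triple bond C2-C7, with the trifluoromethyl group on C2 and one hydrogen on C7. Each partner offers two reacting ends, so there are two ways to join them.

Path one goes by the name substituted carbon at carbon: C4-C2 forms and O3-C7 forms, giving `FC(F)(F)C1=COSC1`. Labelled in full: `[CH2:4]=[S+:1][O-:3].FC(F)(F)[C:2]#[CH:7]>>FC(F)(F)[C:2]1=[CH:7][O:3][S:1][CH2:4]1`. Path two goes by the name substituted carbon at oxygen: C4-C7 forms and O3-C2 forms, giving `FC(F)(F)C1=CCSO1`. Labelled in full: `[CH2:4]=[S+:1][O-:3].FC(F)(F)[C:2]#[CH:7]>>FC(F)(F)[C:2]1=[CH:7][CH2:4][S:1][O:3]1`. On both paths C4-S1 drops to a single bond and the triple bond between C2 and C7 drops to a double bond. Each product is a ring of five atoms with S1 bonded to both O3 and C4. On path one the trifluoromethyl-bearing C2 ends up bonded to C4, and C7 to O3. On path two C2 ends up bonded to O3, and C7 to C4.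

The forecaster reasoned that the alkyne would be the electron-poor partner, with the trifluoromethyl group as a strong inductive acceptor. It reasoned that the filled orbital of the dipole should meet the empty orbital of the alkyne. The forecaster expected the largest filled-orbital coefficient on C4, the less electronegative end. The forecaster thought that negative charge developing at C2 would be stabilised by the group, and it reasoned that nucleophilic attack should be directed at C7. Matched coefficients should then join C4 to C7 and O3 to C2. The forecaster argued that the negatively charged oxygen would pair with C2 as the more electron-deficient carbon, and it argued that C4 would pair with C7 as the less depleted one, but that ranking is probably mistaken, since a trifluoromethyl group tends to make the far carbon, C7, the electron-poor end. The forecaster expected that the substituted carbon at oxygen path would have the lower barrier. The forecaster reasoned that both ends of the dipole would be fairly nucleophilic and that the alkyne was small, and it expected that the two paths would stay close.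

Unless something else is named, an energy here is an electronic energy at ωB97M-V/def2-TZVP on geometries from B3LYP-D3(BJ)/def2-SVP in the gas phase, and a barrier is counted from the separated molecules. The blind forecast that the substituted carbon at oxygen path would have the lower barrier does not hold: the barrier in electronic energy above the separated molecules at ωB97M-V/def2-TZVP//B3LYP-D3(BJ)/def2-SVP in the gas phase on the substituted carbon at oxygen path, 19.9 kcal/mol, is higher than that on the substituted carbon at carbon path, 17.8 kcal/mol. As to the size of the gap, the blind forecast of 2.5 kcal/mol for the gap by which the substituted carbon at oxygen path would lie below the other, both barriers taken in electronic energy above the separated molecules at ωB97M-V/def2-TZVP//B3LYP-D3(BJ)/def2-SVP in the gas phase, came out 4.6 kcal/mol too large.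

Now the geometry of the two saddle points. At each one the reacting atoms form a ring of five atoms. On path one the new bonds are C4-C2 and O3-C7, and the optimised structure has C4-C2 at 2.24 Å and O3-C7 at 2.14 Å at the transition state of the substituted carbon at carbon path. On path two the new bonds are C4-C7 and O3-C2, and the optimised structure has C4-C7 at 2.21 Å and O3-C2 at 2.19 Å at the transition state of the substituted carbon at oxygen path.

Back to the energy. The substituted carbon at carbon path is favoured over the substituted carbon at oxygen path, of the paths computed. In numbers, the barrier in electronic energy above the separated molecules at ωB97M-V/def2-TZVP//B3LYP-D3(BJ)/def2-SVP in the gas phase of the substituted carbon at oxygen path lies 2.1 kcal/mol above that of the substituted carbon at carbon path.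

What about the two saddle points themselves? Bond orders are Wiberg bond orders in the IAO basis, at B3LYP-D3(BJ)/def2-SVP. Where along the way do they sit? The transition state is early in both paths. How far have the forming bonds come? The mean share of their change in bond order that the two forming bonds have made at the transition state of the substituted carbon at carbon path, 29%, and that at the transition state of the substituted carbon at oxygen path, 29%, are about the same. How evenly are the two forming bonds made on each path? The synchronicity at the transition state of the substituted carbon at oxygen path, 0.84, is smaller than that at the transition state of the substituted carbon at carbon path, 0.91.

The products come next. The reaction energy in electronic energy between the separate, relaxed molecules of the two sides at ωB97M-V/def2-TZVP//B3LYP-D3(BJ)/def2-SVP in the gas phase on the substituted carbon at carbon path, -60.1 kcal/mol, is lower than that on the substituted carbon at oxygen path, -56.5 kcal/mol.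

A check for later reading: the two barriers once more, at the level of the geometries. The barrier in electronic energy above the separated molecules at B3LYP-D3(BJ)/def2-SVP in the gas phase on the substituted carbon at oxygen path, 10.3 kcal/mol, is higher than that on the substituted carbon at carbon path, 7.9 kcal/mol.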